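What could the forecaster see? It saw the drawn structures, the two bonds that change and what was asked. It saw no number from the calculation. The step as drawn is `C1[N:6](CCC[CH2:2][Br:3])[C@@H](C1)c1[nH]c(=O)c2c(n1)cc(s2)-c1c[nH]nc1C>>C1[N+:6]2([CH2:2]CC1)CC[C@H]2c1[nH]c(c2c(cc(s2)-c2c(n[nH]c2)C)n1)=O.[Br-:3]`.

The drawing shows a ring closure in which an amine expels bromide from its own chain.

The reactant carries a four-membered nitrogen ring, and that nitrogen bears a chain of four carbons with bromine on its terminal carbon. N6-C2 forms and C2-Br3 breaks. The product has the nitrogen as a cationic centre shared by a four-membered and a five-membered ring, with bromide as a separate ion.

What has to be known is the height of the barrier and the lengths of the two changing bonds at the saddle point. The forecaster reasoned that a neutral molecule creating charge on its own should react slowly. It expected a late transition state with a strongly stretched carbon-bromine bond and a fairly well developed nitrogen-carbon bond. The forecaster judged that closing a five-membered ring should freeze only a few rotors. It expected some cost from a nitrogen-carbon-bromine angle pushed away from linear. The forecaster thought the ring nitrogen should be a somewhat poorer nucleophile than an open amine. It argued that the nearby ring amide hydrogen should help the departing bromide, and that the large heteroaromatic system should help disperse the charge. The forecaster concluded on a single barrier and a length for each changing bond.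

OrbMol v2 (a neural network potential) yielded the coordinates and energies. Energies are gas-phase free energy (1 atm, 298 K, low modes after Grimme), measured from the starting minimum, save where noted.

What separates the two sides? The computation finds a reaction energy of 9.7 kcal/mol from one end of the path to the other, where the products remain together as an ion pair.

How high is the climb? The computed answer is a 28.9 kcal/mol barrier; the blind guess of 20.0 kcal/mol for the barrier ended up 8.9 kcal/mol too low. The barrier belongs to one initial conformer.

How much bonding do the two changing bonds have at the saddle point? Wiberg bond orders come from GFN2-xTB. The calculation yields an N6-C2 bond order of 0.36 in the transition structure and a C2-Br3 bond order of 0.52.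

Now the lengths, with the breaking bond taken up here. The optimised structures have C2-Br3 of length 1.96 Å at the path's reactant end and C2-Br3 at 2.54 Å at the saddle point. The forecast of 2.55 Å for C2-Br3 proved 0.01 Å too long.

And the forming bond? The computed geometries show an N6-C2 length of 1.50 Å at the path's end and N6-C2 at 1.98 Å at the saddle. The guess of 2.05 Å for N6-C2 ended up 0.07 Å too long. The potential was built to copy ωB97M-V with def2-TZVPD. The reaction energy is uphill only because nothing solvates the ions in the gas phase: in a polar solvent such a ring closure runs downhill, to the ammonium salt.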